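Question: in `C[c:10]1[n:5][n:4][cH:6][n:2][n:11]1.c1ccc(S[CH:1]=[CH2:7])cc1>>C[C@:10]12[N:5]=[N:4][C@H:6]([N:2]=[N:11]1)[C@@H:1](Sc1ccccc1)[CH2:7]2`, which bonds change between which atoms, and what barrier does that change carry?

The step drawn here, read from left to right, is a Diels-Alder reaction of an azine with an alkene.

On the azine `C[c:10]1[n:5][n:4][cH:6][n:2][n:11]1`, C10 carries a methyl group and C6 carries a hydrogen atom. Both carbons belong to a six-membered ring of four nitrogens and two carbons, and two nitrogens separate them along either path round the ring: N5 and N4 on one side, N11 and N2 on the other. Each reacting carbon therefore has two ring nitrogens as neighbours, N5 and N11 at C10, N4 and N2 at C6. In the alkene `[CH2:7]=[CH:1]Sc1ccccc1`, C1 and C7 are joined by the double bond. C1 carries one hydrogen atom and a sulfur atom, and that sulfur bears a phenyl ring. C7 is a methylene end with two hydrogen atoms.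

The methylene end C7 bonds to the methyl-bearing C10, and the sulfur-bearing C1 bonds to the hydrogen-bearing C6. C10-C7 forms, and C6-C1 forms. C7-C1 drops to a single bond. In the ring of the azine, C10-N11 drops to a single bond, as do C10-N5, N2-C6 and N4-C6. N11-N2 rises to a double bond, and N5-N4 rises to a double bond. No bond breaks, and no atom leaves.

The product is a bicycle: C10 and C6 are bridgeheads joined by three bridges of two atoms each, two of them nitrogen-nitrogen double bonds and the third the saturated C7-C1 unit, with the sulfur group on C1.

Barriers from the separated molecules, in electronic energy, in the gas phase, on geometries optimised at B3LYP-D3(BJ)/def2-SVP. 0.0 kcal/mol: by so much this step's barrier moves from M06-2X/def2-TZVP, 13.8 kcal/mol, to ωB97M-V/def2-TZVP, 13.8 kcal/mol. The 221 steps of its class computed alike show +0.3 kcal/mol in the median for that change, eight of ten between -0.1 kcal/mol and +0.6 kcal/mol: this step lies inside that span. The class's median move, +0.3 kcal/mol, is small: what counts on a next step of this class computed alike is the allowance: the barrier at M06-2X/def2-TZVP with the median added came within 0.4 kcal/mol of the barrier at ωB97M-V/def2-TZVP in eight of ten or more of these steps. Tried on this step: 14.1 kcal/mol expected, 13.8 kcal/mol found at ωB97M-V/def2-TZVP: off by 0.3 kcal/mol, inside the allowance.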